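`OC[CH2:6][NH:2][CH:9]=[O:4]`

Question: what does exchanging the hydroxymethyl group on C6 for an ethynyl group do to the barrier of the shift of C6 from nitrogen to oxygen, and what does each transition state look like?

The two reactants are `[O:4]=[CH:9][NH:2][CH2:6]CO` and `C#C[CH2:6][NH:2][CH:9]=[O:4]`. In both, the methylene carbon C6 is bonded to the amide nitrogen N2, N2 to the formyl carbon C9, and C9 carries the oxygen O4. The step is written `OC[CH2:6][NH:2][CH:9]=[O:4]>>[H]/[N:2]=[CH:9]/[O:4][CH2:6]CO` for one member and `C#C[CH2:6][NH:2][CH:9]=[O:4]>>[H]/[N:2]=[CH:9]/[O:4][CH2:6]C#C` for the other. C6-N2 breaks and C6-O4 forms, and the reacting atoms make a ring of four atoms at the transition state. The varied group sits directly on C6, the atom that gives up one bond and takes on another.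

The forecaster reasoned that the migrating carbon would be engaged with both heteroatoms at once. It reasoned that the pi system of an ethynyl group beside that carbon could overlap with the orbital on it and should stabilise the transition state, while the reactant was expected to feel nothing of it. For the saturated hydroxymethyl arm the forecaster expected the hydroxyl hydrogen to lean on the carbonyl oxygen in the reactant, and it expected part of that stabilisation to be given up on the way to the transition state.

A word on conventions comes before the energies: unless something else is named, an energy here is an electronic energy at ωB97M-V/def2-TZVP on geometries from B3LYP-D3(BJ)/def2-SVP in the gas phase, and a barrier is counted from the minimum at the reactant end of the path. The calculation gives this result: the barrier in electronic energy above the minimum at the reactant end of the path at ωB97M-V/def2-TZVP//B3LYP-D3(BJ)/def2-SVP in the gas phase of the ethynyl member lies 2.0 kcal/mol above that of the hydroxymethyl member. On the order of the two barriers, the blind forecast that the ethynyl member would have the lower barrier does not hold: the barrier in electronic energy above the minimum at the reactant end of the path at ωB97M-V/def2-TZVP//B3LYP-D3(BJ)/def2-SVP in the gas phase for the ethynyl member, 72.4 kcal/mol, is higher than that for the hydroxymethyl member, 70.4 kcal/mol. On the size of the gap, the blind forecast of 3.0 kcal/mol for the gap by which the ethynyl member would lie below the other, both barriers taken in electronic energy above the minimum at the reactant end of the path at ωB97M-V/def2-TZVP//B3LYP-D3(BJ)/def2-SVP in the gas phase, came out 5.0 kcal/mol too large.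

Now the transition states, bond by bond, with the note that bond orders are Wiberg bond orders in the IAO basis, at B3LYP-D3(BJ)/def2-SVP. The bond that C6 gives up comes up for inspection. The calculation finds that N2-C6 at the transition state of the ethynyl member, 2.26 Å, is shorter than C6-N2 at the transition state of the hydroxymethyl member, 2.30 Å. For the bond that C6 takes on, C6-O4 at the transition state of the hydroxymethyl member, 2.16 Å, and O4-C6 at the transition state of the ethynyl member, 2.19 Å, are about the same. Within each member the calculation finds that at the transition state of the hydroxymethyl member, C6-N2 is further along than C6-O4, and that at the transition state of the ethynyl member, N2-C6 is further along than O4-C6. As to how far the two bonds have come, the mean share of their change in bond order that the two forming and breaking bonds have made at the transition state of the hydroxymethyl member, 52%, and that at the transition state of the ethynyl member, 50%, are about the same. As to how evenly they change, the synchronicity at the transition state of the hydroxymethyl member, 0.74, and that at the transition state of the ethynyl member, 0.70, are about the same. On the place along the path, the calculation finds that the transition state is central in both members. At the product end, the calculation finds that the reaction energy in electronic energy between the minima at the two ends of the path at ωB97M-V/def2-TZVP//B3LYP-D3(BJ)/def2-SVP in the gas phase for the hydroxymethyl member, 17.6 kcal/mol, and that for the ethynyl member, 17.1 kcal/mol, are about the same.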